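Which bonds have to be made and broken in `C[Se@@:1](=[O:9])[CH2:4][CH2:8]C(F)(F)C(F)(F)F>>C[Se:1][OH:9].FC(F)(F)C(F)(F)[CH:8]=[CH2:4]`, and between which named atoms?

As drawn, from left to right, this step is a selenoxide syn elimination.

Let us take the bonds one at a time. H8-O9 forms. H8-C8 breaks, and C4-Se1 breaks as well. H8 passes from C8 to O9. C8-C4 rises to a double bond, and Se1-O9 drops to a single bond.

Now the molecules. In the reactant, Se1 carries a methyl group, the doubly bonded O9 and the chain that starts at C4, and the drawing gives selenium a defined configuration. C4 is a methylene carbon between Se1 and C8. C8 is another methylene carbon, with H8 as one of its two hydrogens, and it bears the pentafluoroethyl group. One product has a methyl group and a hydroxyl group on Se1, the hydroxyl group being made of O9 and H8. The other product is an alkene, with C4 as its methylene end and the pentafluoroethyl group on C8. At the saddle point the reacting atoms Se1, O9, H8, C8 and C4 form a ring of five atoms.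

Barriers are told in electronic energy, at B3LYP-D3(BJ)/def2-SVP; the geometries are those optimised in the gas phase, and a solvent model enters by single-point energies on them; a barrier is counted from the reactant at its lowest located minimum. From a conductor-like polarizable continuum model of acetonitrile to the SMD (solvation model based on density) continuum model of acetonitrile this step's barrier goes from 19.4 kcal/mol to 18.8 kcal/mol; the shift with the change of model is -0.6 kcal/mol. Looking at all 148 counted steps of this class, the barrier shifts by a median of -0.4 kcal/mol, in eight of ten steps by -0.7 kcal/mol to -0.1 kcal/mol; this step, itself counted, lies within that span. As for a further step of this class, take 0.4 kcal/mol off its barrier in the conductor-like model of acetonitrile to estimate the one in the SMD model of acetonitrile, plus or minus 0.3 kcal/mol, the span's greatest distance from the median; the margin is as wide as the shift scatters in the class and says nothing of a model's accuracy; the margin of this class is larger than half of its median shift (0.3 kcal/mol against 0.4 kcal/mol): in eight of ten counted steps the barrier shifts the same way, by -0.7 kcal/mol at one end and -0.1 kcal/mol at the other, so the class gives the direction and not the size. For the step at hand, 19.4 kcal/mol less 0.4 kcal/mol gives 19.0 kcal/mol; in the SMD model of acetonitrile the calculation finds 18.8 kcal/mol, a distance of 0.2 kcal/mol, inside the margin; without the 0.4 kcal/mol of the rule the gap is 0.6 kcal/mol.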